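Start with the groups on the reacting atoms, as you can read them off the drawing: `c1ccc([N-:1][N+:6]#[CH:2])cc1.C[C:5]#[C:4]c1ccco1>>C[c:5]1[n:1](-c2ccccc2)[n:6][cH:2][c:4]1-c1ccco1`. The step drawn here, read from left to right, is a 1,3-dipolar cycloaddition of a nitrile imine to an alkyne.

What do you have on the left? The nitrile imine is a chain of three atoms: N1, N6 and C2. A phenyl ring sits on N1, which carries the formal negative charge. N6 carries the formal positive charge and bears no substituent. C2 is joined to N6 by a triple bond, and its one substituent is a hydrogen. The alkyne is the second molecule, and its triple bond joins C4 and C5. A methyl group sits on C5. A furan ring sits on C4, attached through the ring carbon next to the oxygen.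

What stands on the right? You find one neutral molecule, a pyrazole, which is a five-membered ring with two adjacent nitrogens. It carries three substituents: the methyl group, the phenyl ring and the furan ring.

Which bonds are new? C2-C4 forms, joining the hydrogen-bearing carbon of the nitrile imine to the furan-bearing carbon of the alkyne. N1-C5 forms, joining the phenyl-bearing nitrogen to the methyl-bearing carbon.

And which bonds are gone? No atom leaves its partner in this step. The triple bonds C2-N6 and C4-C5 of the left side are drawn as ring bonds on the right.

A reaction energy is the difference between the separate, relaxed molecules of the two sides; all energies are electronic energies in the gas phase; one set of geometries, optimised at B3LYP-D3(BJ)/def2-SVP, serves both levels. The reaction energy of this step is -96.7 kcal/mol at B3LYP/def2-SVP, -105.5 kcal/mol at B3LYP-D3(BJ)/def2-SVP: the reaction energy shifts by -8.8 kcal/mol. Within the class, over 384 counted steps, shifts run from -9.7 kcal/mol to -5.3 kcal/mol in eight cases of ten, with a median of -7.7 kcal/mol; among those counted, this step lies inside that span. For a further step of this class, take 7.7 kcal/mol off its reaction energy at B3LYP/def2-SVP to estimate the one at B3LYP-D3(BJ)/def2-SVP, give or take 2.4 kcal/mol, that span's farthest reach from its median; what the margin covers is the shift's spread among the counted steps, not the error of either level. On this step: -96.7 kcal/mol less 7.7 kcal/mol gives -104.4 kcal/mol, against -105.5 kcal/mol at B3LYP-D3(BJ)/def2-SVP, 1.1 kcal/mol away, inside the margin.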